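The reaction as drawn is `CCC(=O)[N-:3][N+:4](C)=[CH2:6].CO[C:5]#[C:7]C>>CCC(=O)[N:3]1[N:4](C)[CH2:6][C:5](OC)=[C:7]1C`. The step drawn here, read from left to right, is a 1,3-dipolar cycloaddition of an azomethine imine to an alkyne. In the azomethine imine, N3 bears the formal negative charge and a propanoyl group, whose carbonyl carbon is bonded directly to it. Its neighbour N4 bears the formal positive charge and a methyl group, and it is double-bonded to C6, an unsubstituted methylene end. The alkyne is unsymmetrical: C5 carries a methoxy group, bonded through its oxygen, and C7 carries a methyl group, with a triple bond between the two carbons. Two bonds form: C6-C5 joins the methylene end to the methoxy-bearing carbon, and N3-C7 joins the acylated nitrogen to the methyl-bearing carbon. C6-N4 drops to a single bond, and C5-C7 is drawn as a double bond in the product. The product contains a five-membered ring of two nitrogens and three carbons, and neither nitrogen in it bears a formal charge. Each barrier stands above the separated molecules; a solvent model enters by single points alone, on the geometries optimised in the gas phase; the barriers told here are electronic energies, all at B3LYP-D3(BJ)/def2-SVP. For this step the calculation gives a barrier of 9.3 kcal/mol in the gas phase and of 12.1 kcal/mol in a conductor-like polarizable continuum model of acetonitrile; that makes a shift of +2.8 kcal/mol. Taking the 392 counted steps of the class together, this change of medium moves the barrier by +3.7 kcal/mol in the median; +1.8 kcal/mol to +6.0 kcal/mol covers eight of ten steps; this step is one of the counted; it lies within that span. If a further step of this class is in question, its barrier in the gas phase plus 3.7 kcal/mol stands for the one in the conductor-like model of acetonitrile, the margin being 2.3 kcal/mol, the farthest that the span runs from its median; that margin is on the change of medium alone; with 2.3 kcal/mol of margin on 3.7 kcal/mol, eight cases of ten share the sign of the shift, while its size runs from +1.8 kcal/mol to +6.0 kcal/mol: which way is settled, how far is not. On the present step 9.3 kcal/mol plus 3.7 kcal/mol comes out at 13.0 kcal/mol, beside 12.1 kcal/mol computed in the conductor-like model of acetonitrile, and that leaves 0.9 kcal/mol, inside the margin; with nothing added the gap would be 2.8 kcal/mol.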